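Begin with me at the reactant end of the path, where you have the molecule as drawn: `C1CC[C@@:5](C2CC2)([N+:3](=[O:6])[O-:8])[CH2:9]CC1`. What do you see? A seven-membered ring, and on one ring carbon, C5, two groups: a three-membered ring and a nitro group bound through N3. That nitrogen holds O6 and O8. The ring neighbour of C5 to watch is C9, and C9 carries the hydrogen H9. Now write the whole step down: `C1CC[C@@:5](C2CC2)([N+:3](=[O:6])[O-:8])[CH2:9]CC1>>[O:6]=[N:3][OH:8].C1CC[C:5](C2CC2)=[CH:9]CC1`. The step drawn here, read from left to right, is a five-centre loss of nitrous acid from a nitroalkane.

Read the two sides with me. H9 has moved from C9 to O8, so H9-O8 forms and H9-C9 breaks. N3 has left C5, so C5-N3 breaks as well. That makes one bond formed and two broken. What remains of the ring is `[CH:9]1=[C:5](C2CC2)CCCCC1`, where C9-C5 rises to a double bond, and N3 with its two oxygens and H9 leaves as `O=NO`.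

Three bonds to follow, then, and a path to walk along. We need two conventions for that walk. Unless something else is named, barriers are counted from the minimum at the reactant end of the path and given in electronic energy, in the gas phase, at B3LYP-D3(BJ)/def2-SVP. Charges are IAO charges and bond orders are Wiberg bond orders in the IAO basis.

Put your finger on H9 and O8, and on C5-N3: at 1% of the stretch of the path in which the bonds change, the electronic energy at B3LYP-D3(BJ)/def2-SVP in the gas phase is 5.8 kcal/mol above the minimum at the reactant end of the path, with H9-O8 at 2.06 Å (bond order 0.02), H9-C9 at 1.10 Å (0.91), C5-N3 at 1.72 Å (0.71).

Keep walking. Where does the transition state lie? The transition state comes at 82% of the stretch of the path in which the bonds change. And how far have the bond changes come there on average? Judged by how far the bond changes have come at the transition state, 61% on average (under 40% early, over 60% late), the transition state is late; the per cent of the stretch says where it lies on the way, which is another measure. How high is that saddle point? The calculation gives a barrier that comes to 36.3 kcal/mol above the minimum at the reactant end of the path, in electronic energy at B3LYP-D3(BJ)/def2-SVP in the gas phase. Beside it stands a barrier that comes to 39.8 kcal/mol above the minimum at the reactant end of the path, in electronic energy at ωB97M-V/def2-TZVP//B3LYP-D3(BJ)/def2-SVP in the gas phase.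

Now take H9, passed from C9 to O8. Do H9-C9 and H9-O8 change one after the other, or as a pair? Along the path H9-C9 and H9-O8 change together. You can put a place on each of them: H9-C9 has made half of its change by 81% of the stretch of the path in which the bonds change, and H9-O8 has made half of its change by 82% of that stretch. And C5-N3? C5-N3 has made half of its change by 51% of that stretch. How does C5-N3 stand against those two at the transition state? At the transition state, C5-N3 is further along than H9-C9, and C5-N3 is further along than H9-O8 at the transition state.

Now go over the saddle point and look once again at H9, O8 and C5-N3: at 98% of the stretch of the path in which the bonds change, the electronic energy at B3LYP-D3(BJ)/def2-SVP in the gas phase is 25.6 kcal/mol above the minimum at the reactant end of the path, with H9-O8 at 1.00 Å (bond order 0.73), H9-C9 at 1.78 Å (0.10), C5-N3 at 2.47 Å (0.03). The path goes on beyond the point at 98% of that stretch: the energy there is still 11.9 kcal/mol above the minimum at the product end of the path. For the whole step, the calculation finds a reaction energy that comes to 13.7 kcal/mol between the minima at the two ends of the path, in electronic energy at B3LYP-D3(BJ)/def2-SVP in the gas phase.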